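Put the two partners side by side and look at what hangs on each reacting atom. One partner is `CC(=O)[N-:8][N+:9](C)=[CH2:6]`. N8 carries the negative charge and an acetyl group. N9, next door, carries the positive charge and a methyl group. C6 is a bare methylene end, double-bonded to N9, with two hydrogens and nothing else on it. The other partner is `CN(C)C(=O)[C:2]#[CH:5]`. C2 carries the dimethylamide group through its carbonyl carbon and is triple-bonded to C5, and C5 is the open end of the alkyne, with a single hydrogen.

As drawn, the whole change is `CC(=O)[N-:8][N+:9](C)=[CH2:6].CN(C)C(=O)[C:2]#[CH:5]>>CC(=O)[N:8]1[N:9](C)[CH2:6][C:2](C(=O)N(C)C)=[CH:5]1`. As drawn, from left to right, this step is a 1,3-dipolar cycloaddition of an azomethine imine to an alkyne.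

Two bonds form: C6-C2 and N8-C5. The new N8-C5 bond lands on the unsubstituted end of the alkyne, and the new C6-C2 bond lands on the carbon holding the amide. C6-N9 drops to a single bond. C2-C5 is drawn triple on the left and double on the right. The product holds a five-membered ring with the two nitrogens side by side in it, and as drawn it carries no formal charge. The acetyl, methyl and dimethylamide groups stay on the atoms that carried them. The drawing leaves open how high the climb is, where its top lies, and how the two new bonds share the work.

For the numbers, the level is B3LYP-D3(BJ)/def2-SVP in the gas phase and the energies are given in electronic energy, unless something else is named; a barrier is counted from the complex of the two partners. By bond order is meant the Wiberg bond order in the IAO basis.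

Watch the two new bonds, C6-C2 and N8-C5: once 26% of the stretch of the path in which the bonds change lies behind, the electronic energy at B3LYP-D3(BJ)/def2-SVP in the gas phase has come to 9.1 kcal/mol above the complex of the two partners; C6-C2 measures 2.54 Å (bond order 0.13), N8-C5 measures 2.28 Å (0.20).

Where does the transition state lie? The transition state lies at 37% of the stretch of the path in which the bonds change. How far have the bond changes come there? Judged by how far the bond changes have come at the transition state, 25% on average (under 40% early, over 60% late), the transition state is early; the per cent of the stretch says where it lies on the way, which is another measure. How high is that top? The climb comes out as a 10.0 kcal/mol barrier above the complex of the two partners, in electronic energy at B3LYP-D3(BJ)/def2-SVP in the gas phase. Beside it stands a 13.2 kcal/mol barrier above the complex of the two partners, in electronic energy at ωB97M-V/def2-TZVP//B3LYP-D3(BJ)/def2-SVP in the gas phase.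

Do C6-C2 and N8-C5 change one after the other, or together? Along the path C6-C2 and N8-C5 change together. The path has a single stage.

Now look again at C6-C2 and N8-C5: once 50% of the stretch of the path in which the bonds change lies behind, the electronic energy at B3LYP-D3(BJ)/def2-SVP in the gas phase has come to 7.6 kcal/mol above the complex of the two partners; C6-C2 measures 2.16 Å (bond order 0.42), N8-C5 measures 2.01 Å (0.48).

The point at 50% of that stretch is not the path's end: its energy stands 65.6 kcal/mol above the minimum at the product end of the path. The step has a reaction energy between the minima at the two ends of the path, in electronic energy at B3LYP-D3(BJ)/def2-SVP in the gas phase that comes to -58.0 kcal/mol.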